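Note to self, groups on and next to the reacting atoms, straight off the drawing: `CC[C:1]1=[CH:3][CH:9]=[CH:4]C1.C[CH:2]=[O:5]>>CC[C@:1]12C[C@H:4]([CH:9]=[CH:3]1)[C@@H:2](C)[O:5]2`. The step drawn here, read from left to right, is a hetero-Diels-Alder reaction of a diene with a heterodienophile. The diene `CC[C:1]1=[CH:3][CH:9]=[CH:4]C1` is a cyclopentadiene with an ethyl group on C1. Its five-membered ring holds C1, C3, C9, C4 and one unlabelled methylene carbon, which links C4 to C1. C1 has no hydrogen: it bears the ethyl group and the methylene carbon, and it is double-bonded to C3. C3 and C9 bear one hydrogen each. C4, the other diene end, also bears one hydrogen; it is double-bonded to C9 and joined to the methylene carbon. So the two diene ends differ: C1 has the ethyl group where C4 has a hydrogen. The partner `C[CH:2]=[O:5]` is acetaldehyde. C2 is its carbonyl carbon, with a methyl group and a hydrogen, and O5 is its carbonyl oxygen, bonded to C2 alone.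

Now the bond changes, as drawn. C4 pairs with C2, and C1 pairs with O5: C4-C2 forms, and C1-O5 forms. C2-O5 drops to a single bond. C3-C1 drops to a single bond, C4-C9 drops to a single bond, and C9-C3 rises to a double bond. At the saddle point the reacting atoms form a ring of six atoms, and the arrangement is exo. The product `CC[C@@:1]12[CH:3]=[CH:9][C@@H:4](C1)[C@@H:2](C)[O:5]2` is bicyclic: a new bridge of C2 and O5 spans C1 and C4. C1 now bears the ethyl group and O5, C4 bears C2, and C2 keeps its methyl group and its hydrogen. C1, C2 and C4 are drawn as stereocentres.

Electronic energies in the gas phase, barriers from the separated molecules; both levels on geometries from B3LYP-D3(BJ)/def2-SVP. 23.4 kcal/mol at B3LYP/def2-SVP, 16.3 kcal/mol at B3LYP-D3(BJ)/def2-SVP: this step's barrier moves by -7.1 kcal/mol between the two. Its class, 638 steps computed alike, has a median of -7.2 kcal/mol for that change, with eight of ten from -8.9 kcal/mol to -6.0 kcal/mol: this step lies inside that span. For a next step of this class computed alike: add the class's median to the barrier at B3LYP/def2-SVP and allow for 1.7 kcal/mol: so near the sum came to the barrier at B3LYP-D3(BJ)/def2-SVP in eight of ten or more of these steps. On this step itself 23.4 kcal/mol with the median added gives 16.2 kcal/mol, 0.1 kcal/mol from the 16.3 kcal/mol at B3LYP-D3(BJ)/def2-SVP: within that allowance.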